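Start with the structures, and look at what sits on the reacting atoms. In `CC[CH:8]=[C:2]=O` the end carbon C8 carries an ethyl group and a hydrogen, and it is double-bonded to C2, which carries the ketene oxygen. In `FC(F)(F)c1cccc([CH:6]=[O:5])c1` C6 carries a hydrogen, O5 and a benzene ring, and that ring has a trifluoromethyl group in the meta position.

What happens to these atoms? Two bonds form in `CC[CH:8]=[C:2]=O.FC(F)(F)c1cccc([CH:6]=[O:5])c1>>CC[C@H:8]1[C:2](=O)[O:5][C@@H:6]1c1cccc(C(F)(F)F)c1`: C8-C6 and C2-O5. C8-C2 drops to a single bond, and C6-O5 drops to a single bond. The product `CC[C@H]1C(=O)O[C@@H]1c1cccc(C(F)(F)F)c1` holds a four-membered ring.

What changes from member to member? The aldehyde stays the same in all four, and the difference lies in the group on C8, one bond away from C2. Beside the ethyl member stand `O=[C:2]=[CH:8]F` in the fluoro member, `O=[C:2]=[CH:8]Cl` in the chloro member and `CS[CH:8]=[C:2]=O` in the methylthio member. You can sort them by the atom bound to C8: carbon in the ethyl member, a halogen in the fluoro and chloro members, sulfur in the methylthio member.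

What did a forecaster make of this, from the structures alone? The forecaster reasoned that negative charge would gather on C8 and positive charge on C6. It reasoned that groups pulling electron density by induction should lower the barrier, and that groups pushing density into the ketene should raise it. The forecaster expected that the chloro member would have the lowest barrier, since chlorine would pull by induction and could accept charge at C8. The forecaster judged that the fluoro member would come second, since its tight lone pairs would repel the charge on C8. The forecaster expected that the methylthio member would come third, since sulfur would donate strongly into the ketene and blunt C2. The forecaster argued that the ethyl member would have the highest barrier, since the ethyl group would offer only inductive donation and leave C2 the least electrophilic.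

One convention comes before any energy: what follows is electronic energy at ωB97M-V/def2-TZVP on geometries from B3LYP-D3(BJ)/def2-SVP in the gas phase wherever nothing else is named, with each barrier counted from the separated molecules.

Now the barriers. The blind forecast that the barriers would rise in the order the chloro member, the fluoro member, the methylthio member and the ethyl member does not hold: in rising order of the barrier in electronic energy above the separated molecules at ωB97M-V/def2-TZVP//B3LYP-D3(BJ)/def2-SVP in the gas phase: the fluoro member, 11.1 kcal/mol; the chloro member, 16.4 kcal/mol; the methylthio member, 20.5 kcal/mol; the ethyl member, 22.7 kcal/mol. The calculation finds a range of 11.6 kcal/mol between the lowest and the highest value of the barrier in electronic energy above the separated molecules at ωB97M-V/def2-TZVP//B3LYP-D3(BJ)/def2-SVP in the gas phase in the series.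

Take the reaction energies next. In the calculation, in rising order of the reaction energy in electronic energy between the separate, relaxed molecules of the two sides at ωB97M-V/def2-TZVP//B3LYP-D3(BJ)/def2-SVP in the gas phase: the fluoro member, -41.7 kcal/mol; the chloro member, -34.8 kcal/mol; the ethyl member, -32.3 kcal/mol; the methylthio member, -29.3 kcal/mol. Does the reaction energy go along with the barrier here?

Among the four members, in five of the six pairs that differ in both, the lower barrier in electronic energy above the separated molecules at ωB97M-V/def2-TZVP//B3LYP-D3(BJ)/def2-SVP in the gas phase goes with the lower reaction energy between the separate, relaxed molecules of the two sides, in the other one with the higher.

Turn now to the atoms and bonds of the transition state. One more convention comes first: the charges are IAO charges and the bond orders are of Wiberg's kind, in the IAO basis, at B3LYP-D3(BJ)/def2-SVP.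

Look at C8, the carbon that carries the varied group. In the optimised structures, in rising order of the charge on C8 at the transition state: the methylthio member, -0.46 e; the chloro member, -0.34 e; the ethyl member, -0.29 e; the fluoro member, -0.04 e. Does the charge on C8 go along with the barrier?

Among the four members, in four of the six pairs that differ in both, the lower barrier in electronic energy above the separated molecules at ωB97M-V/def2-TZVP//B3LYP-D3(BJ)/def2-SVP in the gas phase goes with the less negative charge on C8 at the transition state, in the other two with the more negative: the two do not go one way together.

Where does each transition state sit on the path? The transition state of the ethyl member is central. In the other three members, the transition state of the fluoro member is early, the transition state of the chloro member is early, and the transition state of the methylthio member is early.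

How far has each new bond come? The calculation finds that C8-C6 has covered 26% of the way to its product bond order at the transition state of the ethyl member, and C2-O5 has covered 55% of the way to its product bond order. Then C8-C6 has covered 18% of the way to its product bond order at the transition state of the fluoro member, and C2-O5 has covered 40% of the way to its product bond order. Now C8-C6 has covered 21% of the way to its product bond order at the transition state of the chloro member, and C2-O5 has covered 52% of the way to its product bond order. Then C8-C6 has covered 15% of the way to its product bond order at the transition state of the methylthio member, and C2-O5 has covered 48% of the way to its product bond order.

Does the share of its change that C2-O5 has made go along with the barrier?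

Among the four members, in every pair that differs in both, the lower barrier in electronic energy above the separated molecules at ωB97M-V/def2-TZVP//B3LYP-D3(BJ)/def2-SVP in the gas phase goes with the smaller share of its change in bond order that C2-O5 has made at the transition state; in two further pairs the barrier differs though that share does not.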